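`C1CC1[NH2+:6][BH3-:7].C1CC([N:4]=[CH2:8])C1`

A cyclopropyl ring sits on the reacting nitrogen N6 and a cyclobutyl ring on the reacting nitrogen N4, in the step drawn as `C1CC1[NH2+:6][BH3-:7].C1CC([N:4]=[CH2:8])C1>>C1CC1[NH:6][BH2:7].C1CC([NH:4][CH3:8])C1`. The step drawn here, read from left to right, is a transfer of two hydrogens from an amine borane to an imine.

Two molecules stand on the left. The amine borane is `[BH3-:7][NH2+:6]C1CC1`: N6 carries a formal plus charge, and B7, bonded to it, carries a formal minus charge. Of the two hydrogens drawn on N6, H6 is the reacting one; of the three drawn on B7, H7 is the reacting one. The imine is `[CH2:8]=[N:4]C1CCC1`, with a double bond between N4 and C8, and C8 is its methylene end.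

Two molecules stand on the right as well. The amine borane becomes `[BH2:7][NH:6]C1CC1`, neutral as drawn, with the formal charges on N6 and B7 gone, one hydrogen on N6 and two on B7. The imine becomes `[CH3:8][NH:4]C1CCC1`, a neutral secondary amine in which C8 is a methyl group. Two bonds are new on the product side: H6-N4 forms and H7-C8 forms. Two bonds are gone: H6-N6 breaks and B7-H7 breaks. C8-N4 drops to a single bond. The hydrogen that N4 receives comes from nitrogen, and the hydrogen that C8 receives comes from boron.

For both reaction energies the reactant side's energy is taken off the product side's: a difference between the separate, relaxed molecules of the two sides; everything here is at B3LYP-D3(BJ)/def2-SVP in the gas phase, the geometries and harmonic frequencies too; throughout this class two molecules become two others. This step's reaction energy is -30.6 kcal/mol in electronic energy and -29.3 kcal/mol with zero-point energy: a correction of +1.3 kcal/mol. Zero-point energy is what vibrations hold even at absolute zero: the correction is the product side's zero-point energy less the reactant side's. Class aside, over 2,071 computed steps in which two molecules become two others, none larger than 23 non-hydrogen atoms, the median correction is +1.2 kcal/mol, four in five from -0.2 kcal/mol to +1.8 kcal/mol; for a similar step of a class not counted here: add 1.2 kcal/mol to its electronic reaction energy; margin 1.4 kcal/mol. A step run backwards has the opposite correction, though, so that estimate holds only for steps like those counted. +1.7 kcal/mol is the median correction of 127 counted steps of this one class; four in five of them lie from +1.3 kcal/mol to +2.1 kcal/mol; this step lies at the lower end of that range. For a further step of the class: add 1.7 kcal/mol to its electronic reaction energy to obtain the one with zero-point energy; margin 0.4 kcal/mol, that range's farthest reach from its median; a margin here is on the correction alone, not on the reaction energy's own accuracy. On this step, by the count of molecules alone, -30.6 kcal/mol plus 1.2 kcal/mol gives -29.4 kcal/mol, 0.1 kcal/mol from the computed -29.3 kcal/mol: inside the count's margin of 1.4 kcal/mol. With the class known, -30.6 kcal/mol plus 1.7 kcal/mol comes to -28.9 kcal/mol, which leaves 0.4 kcal/mol to the computed -29.3 kcal/mol, inside the class's margin of 0.4 kcal/mol; here the coarser rule comes nearer.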